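`C[S@@:7](=[O:6])[S:2][CH:9](CC#N)CC#N`

Find the ring of five reacting atoms in which the bonds change: H9, C9, S2, S7 and O6. Where do they sit in the drawing? Here is the step: `C[S@@:7](=[O:6])[S:2][CH:9](CC#N)CC#N>>C[S:7][OH:6].N#CC[C:9](CC#N)=[S:2]`. The step drawn here, read from left to right, is a syn elimination of a thiosulfinate over five centres, giving a thiocarbonyl compound and a sulfenic acid.

Start on the left, with the one molecule you are given. The thiosulfinate is an open chain, and its two sulfur atoms are joined to each other through S2-S7. S7 carries a methyl group and holds O6 by a double bond, and the drawing marks S7 as a stereocentre. S2 is the other sulfur, singly bonded to C9. What else stands on C9? H9, the one hydrogen on that carbon, and two cyanomethyl groups, each with its cyano group one methylene away from C9.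

Now turn to the right, where you have two molecules. One is the sulfenic acid `C[S:7][OH:6]`, with the former H9 on O6, and here S7 bears no stereo mark. The other is the thiocarbonyl compound `N#CC[C:9](=[S:2])CC#N`, with S2 doubly bonded to C9.

Which bond is new? H9-O6 forms. Which bonds are gone? H9-C9 breaks, and S2-S7 breaks, which parts the one molecule into two. What of C9-S2 and S7-O6? C9-S2 rises to a double bond, and S7-O6 drops to a single bond.

In this class one molecule becomes two; both reaction energies are taken between the separate, relaxed molecules of the two sides, the reactant side's energy being taken off the product side's; a single level serves throughout, B3LYP-D3(BJ)/def2-SVP in the gas phase, for geometries and harmonic frequencies too. This step has an electronic reaction energy of 19.2 kcal/mol; with zero-point energy it stands at 16.8 kcal/mol: a correction of -2.4 kcal/mol. Zero-point energy is what vibrations hold even at absolute zero; one molecule ends as two, so some vibrations have turned into free motion, and the product side holds less zero-point energy. Across all classes, over 8,144 computed steps in which one molecule becomes two (none larger than 24 non-hydrogen atoms), the correction has a median of -3.8 kcal/mol, and four in five lie between -5.0 kcal/mol and -2.4 kcal/mol; for a step whose class is not counted, that gives: electronic reaction energy less 3.8 kcal/mol, margin 1.4 kcal/mol. In this one class 83 steps are counted: median correction -2.5 kcal/mol, four fifths of them between -2.8 kcal/mol and -2.0 kcal/mol; the step told here stands inside that range. Knowing the class sharpens the estimate: take 2.5 kcal/mol off the electronic reaction energy of a further step to reach the one with zero-point energy, margin 0.5 kcal/mol, that range's farthest reach from its median; what the margin covers is the correction's spread, not the error of a reaction energy. Worked on this step, the rule by the count of molecules gives 15.4 kcal/mol; computed: 16.8 kcal/mol; 1.4 kcal/mol apart, inside the count's margin of 1.4 kcal/mol. The class's rule, worked likewise: 19.2 kcal/mol less 2.5 kcal/mol gives 16.7 kcal/mol, 0.1 kcal/mol from the computed 16.8 kcal/mol, inside the class's margin of 0.5 kcal/mol; here the class's rule comes nearer.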